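Question: what does the step `C[C:7](C)=[N+:5]=[N-:4].C/[CH:2]=[CH:3]/[N+](=O)[O-]>>C[C:7]1(C)[N:5]=[N:4][C@@H:3]([N+](=O)[O-])[C@@H:2]1C` do to its reacting atoms, bond by bond?

As drawn, C7 bears two methyl groups and no hydrogen, and it is the carbon end of the diazo unit. N5 stands next to it, and N4 is the nitrogen end of that unit. C2 bears a methyl group and a hydrogen, C3 bears a nitro group and a hydrogen, and these two carbons share the double bond of the alkene, with the methyl and nitro groups drawn trans across it.

As drawn, from left to right, this step is a 1,3-dipolar cycloaddition of a diazo compound to an alkene.

The diazo molecule holds a chain of three atoms, C7, N5 and N4, drawn with a double bond on each side of N5, a formal positive charge on N5 and a formal negative charge on N4. The second molecule is a nitroalkene with a chain of three carbons. Its nitro group carries a formal pair of charges of its own, on the nitro nitrogen and on one oxygen, and it is drawn the same way on both sides of the arrow.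

Two bonds form, each joining one end of the diazo chain to one alkene carbon. C7-C2 forms between the carbon with two methyl groups and the carbon with one. N4-C3 forms between the nitrogen end and the carbon with the nitro group. C7-N5 drops to a single bond, and C2-C3 drops to a single bond. N5-N4 is drawn as a double bond on both sides of the arrow, and the formal charges on N5 and N4 are absent from the product.

What is new in the product is a five-membered ring of C7, N5, N4, C3 and C2. In it, C7 is a saturated carbon bonded to two methyl groups, N5 and C2, and C3 bears its nitro group and hydrogen beside the new bond to N4.

B3LYP-D3(BJ)/def2-SVP for energies, geometries and harmonic frequencies alike, ideal gases at 298.15 K and 1 atm each; in this class two molecules meet at the saddle point, and barriers count from the separated molecules. Added here are the changes in zero-point energy and thermal enthalpy and the entropy term, which is minus the temperature times the change in entropy. A correction of +15.4 kcal/mol leads from 2.6 kcal/mol in electronic energy to 18.0 kcal/mol in free energy. Two molecules become one unit at the saddle point, so free motion turns into vibration: the entropy term alone comes to +14.5 kcal/mol. 641 reactions counted for the class: a median correction of +14.4 kcal/mol, four in five between +13.4 kcal/mol and +15.5 kcal/mol; here it lies inside that range. Adding 14.4 kcal/mol to the electronic barrier of each of these reactions gave the one in free energy to within 1.1 kcal/mol in at least four cases in five: the margin to keep. Here: 2.6 kcal/mol plus 14.4 kcal/mol makes 17.0 kcal/mol, against 18.0 kcal/mol computed: 1.0 kcal/mol apart, inside the margin.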